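The 4-hydroxyphenyl member starts from `C[C:4]([O:8][C@@H:6](c1ccc(O)cc1)[CH:2]=[CH2:9])=[CH2:1]`. Its C6 carries the 4-hydroxyphenyl ring and a hydrogen, and it is bonded to O8 and to C2. C2 is doubly bonded to the methylene end C9. On the far side of O8 stands C4, which carries a methyl group and is doubly bonded to the methylene end C1. The reaction as drawn is `C[C:4]([O:8][C@@H:6](c1ccc(O)cc1)[CH:2]=[CH2:9])=[CH2:1]>>C[C:4](=[O:8])[CH2:1][CH2:9]/[CH:2]=[CH:6]/c1ccc(O)cc1`. C1-C9 forms and O8-C6 breaks in the same step. C4-O8 rises to a double bond and C6-C2 rises to a double bond, while C1-C4 and C2-C9 each drop to a single bond. The second member, `[CH2:9]=[CH:2][C@H:6]([O:8][C:4](=[CH2:1])C)c1ccco1`, differs in one group: a 2-furyl ring stands on C6 in place of the 4-hydroxyphenyl ring. The change sits directly on an atom that loses a bond.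

From these structures the forecaster reasoned that C6 would carry a partial positive charge at the transition state. It expected any group on C6 able to feed electron density into that site to bring the barrier down, and both rings were expected to do so. The forecaster argued that the ring oxygen of the 2-furyl group would feed density directly into the carbon attached to C6. It reasoned that the donation from the hydroxyl of the 4-hydroxyphenyl ring would have to travel across the whole benzene ring. It thought that the six-membered ring would also take up more room in the boat. The forecaster concluded that the 2-furyl member would have the lower barrier, and it guessed a figure for the gap between the two.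

Energies are given in electronic energy at ωB97M-V/def2-TZVP//B3LYP-D3(BJ)/def2-SVP in the gas phase and a barrier is counted from the reactant at its lowest located minimum, unless something else is named. Each member's transition state is a boat; the chair paths are not compared here. The blind forecast that the 2-furyl member would have the lower barrier holds: the barrier in electronic energy above the reactant at its lowest located minimum at ωB97M-V/def2-TZVP//B3LYP-D3(BJ)/def2-SVP in the gas phase for the 4-hydroxyphenyl member, 32.9 kcal/mol, is higher than that for the 2-furyl member, 30.7 kcal/mol. On the size of the gap, the blind forecast of 1.5 kcal/mol for the gap by which the 2-furyl member would lie below the other, both barriers taken in electronic energy above the reactant at its lowest located minimum at ωB97M-V/def2-TZVP//B3LYP-D3(BJ)/def2-SVP in the gas phase, came out 0.7 kcal/mol too small, which counts as a hit. Set side by side, the barrier in electronic energy above the reactant at its lowest located minimum at ωB97M-V/def2-TZVP//B3LYP-D3(BJ)/def2-SVP in the gas phase of the 4-hydroxyphenyl member lies 2.2 kcal/mol above that of the 2-furyl member.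

Now the transition states, where bond orders are Wiberg bond orders in the IAO basis and charges are IAO charges, at B3LYP-D3(BJ)/def2-SVP. The varied group stands on C6. The bond to ask about next is O8-C6, set against C1-C9. O8-C6 is further along than C1-C9 at the transition state of the 4-hydroxyphenyl member. For the other ring, at the transition state of the 2-furyl member, C1-C9 is less advanced than O8-C6. The optimised structures show C6 with a charge of 0.01 e at the transition state of the 4-hydroxyphenyl member and C6 with a charge of -0.01 e at the transition state of the 2-furyl member. Across the remaining measures, the two members are about the same in the mean share of their change in bond order that the two forming and breaking bonds have made, the charge on C1, the charge on O8, the charge on C9 and the synchronicity, all at the transition state.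

Where the step ends, the reaction energy in electronic energy between the reactant and the product, each at its lowest located minimum at ωB97M-V/def2-TZVP//B3LYP-D3(BJ)/def2-SVP in the gas phase for the 2-furyl member, -25.0 kcal/mol, is lower than that for the 4-hydroxyphenyl member, -21.8 kcal/mol. Taken at the level of the geometry optimisation, the barrier in electronic energy above the reactant at its lowest located minimum at B3LYP-D3(BJ)/def2-SVP in the gas phase for the 4-hydroxyphenyl member, 25.3 kcal/mol, is higher than that for the 2-furyl member, 21.7 kcal/mol.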